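`C[Si](C)(C)[N:5]=[N+:1]=[N-:2].c1coc(C[C:4]#[CH:3])n1`

Five atoms form the ring in which the bonds change: N5, N1 and N2 of the azide, C3 and C4 of the alkyne. A sceptic wants the drawing before any claim: `C[Si](C)(C)[N:5]=[N+:1]=[N-:2].c1coc(C[C:4]#[CH:3])n1>>C[Si](C)(C)[n:5]1[n:1][n:2][cH:3][c:4]1Cc1ncco1`. The step drawn here, read from left to right, is a 1,3-dipolar cycloaddition of an azide to an alkyne.

Check the atoms one at a time. In `C[Si](C)(C)[N:5]=[N+:1]=[N-:2]`, N5 carries the silicon with its three methyl groups, N1 stands in the middle of the chain and bears the formal positive charge, and N2 at the outer end bears the formal negative charge. In `[CH:3]#[C:4]Cc1ncco1`, C3 is the terminal alkyne carbon and holds a hydrogen, while C4 holds the methylene group. That methylene group leads on to a ring with one oxygen and one nitrogen in it, and this ring takes no part in the drawn bond changes.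

The drawing demands two new bonds. N5-C4 forms and N2-C3 forms, and the chain of three nitrogens closes with the two carbons into one ring. That places the silicon on N5 and the methylene group on C4, on neighbouring ring atoms, while C3 keeps its hydrogen. No bond is drawn as broken: N5-N1, N1-N2 and C4-C3 all remain as links between the same atoms, now inside the new ring.

A drawing holds no energies, though, and any claim about one needs its terms stated. Unless the sentence names something else, read every energy as electronic energy at B3LYP-D3(BJ)/def2-SVP in the gas phase and every barrier as measured from the complex of the two partners. Bond orders are Wiberg bond orders in the IAO basis.

Attention now goes to the pairs N5 with C4 and N2 with C3. Where on the path does the transition state stand, and how close are these pairs there? At 32% of the stretch of the path in which the bonds change, the electronic energy at B3LYP-D3(BJ)/def2-SVP in the gas phase is 21.4 kcal/mol above the complex of the two partners, with N5-C4 at 2.20 Å (bond order 0.29), N2-C3 at 2.08 Å (0.35).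

How high is that saddle point as a barrier, and what does a second level say of it? The calculation finds a barrier that comes to 21.4 kcal/mol in electronic energy above the complex of the two partners at B3LYP-D3(BJ)/def2-SVP in the gas phase. Beside it stands a barrier that comes to 25.5 kcal/mol in electronic energy above the complex of the two partners at ωB97M-V/def2-TZVP//B3LYP-D3(BJ)/def2-SVP in the gas phase.

How far have the bond changes come at that saddle point? Judged by how far the bond changes have come at the transition state, 25% on average (under 40% early, over 60% late), the transition state is early; the per cent of the stretch says where it lies on the way, which is another measure. Along the path the bonds change in one stage.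

A sceptic still asks about the two new links: what distances and bond orders do N5-C4 and N2-C3 show at the close of the stretch? At 99% of the stretch of the path in which the bonds change, the electronic energy at B3LYP-D3(BJ)/def2-SVP in the gas phase is 49.5 kcal/mol below the complex of the two partners, with N5-C4 at 1.48 Å (bond order 1.17), N2-C3 at 1.40 Å (1.29). At 99% of that stretch the path is not yet at its end: the energy there lies 12.8 kcal/mol above the minimum at the product end of the path. For the step as drawn, the calculation gives a reaction energy that comes to -62.3 kcal/mol in electronic energy between the minima at the two ends of the path at B3LYP-D3(BJ)/def2-SVP in the gas phase.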